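`C[BH-:6](C)[N+:1](c1cccc(Cl)c1)=[CH2:9]>>C[B:6](C)[N:1](c1cccc(Cl)c1)[CH3:9]`

`C[BH-:6](C)[N+:1](C(F)(F)F)=[CH2:9]>>C[B:6](C)[N:1](C(F)(F)F)[CH3:9]`

Taken from left to right as drawn, the one reaction is a hydride shift from boron to carbon in the Lewis adduct of a borane and an imine and so is the other.

Same in both: a boron, B6, carrying two methyl groups and a hydrogen, H6, is bound to N1, and N1 is double-bonded to a methylene carbon, C9. That is the left-hand side of the 3-chlorophenyl member and of the trifluoromethyl member, a single molecule each time, with a formal negative charge on B6 and a formal positive charge on N1. The right-hand side is again a single molecule in each member, now with no formal charges: B6 has just two methyl groups and N1 as neighbours, and C9 is a methyl group on N1. Bond changes, the same for both members: H6-C9 forms, B6-H6 breaks, and C9-N1 drops to a single bond. The one group that differs is the third substituent on N1. In the 3-chlorophenyl member it is a benzene ring bound through a ring carbon, with chlorine at the meta position relative to N1; in the trifluoromethyl member it is a carbon bearing three fluorines. On both sides of each reaction this group sits directly on N1, an atom whose bonds change, and its attached carbon is two bonds from B6 and from C9 and three from H6.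

Only the level changes; the reaction energies stay electronic and in the gas phase; either member's reaction energy is a difference between the reactant and the product, each at its lowest located minimum: right-hand side less left-hand side; which member has the lower, that is the more negative, reaction energy is said only for differences above 1.0 kcal/mol; the four numbers rest on the structures optimised at B3LYP-D3(BJ)/def2-SVP.

Taken at B3LYP-D3(BJ)/def2-SVP, the reaction energy is -37.9 kcal/mol in the 3-chlorophenyl member's case and -47.6 kcal/mol in the trifluoromethyl member's, so that the trifluoromethyl member lies 9.7 kcal/mol lower.

The 3-chlorophenyl member's reaction energy at ωB97M-V/def2-TZVP amounts to -38.5 kcal/mol, the trifluoromethyl member's to -48.0 kcal/mol; the two differ by 9.5 kcal/mol, with the trifluoromethyl member the lower.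

The trifluoromethyl member's reaction energy less the 3-chlorophenyl member's equals the energy of an exchange on paper, in which the trifluoromethyl member's reaction runs forwards and the 3-chlorophenyl member's backwards.

On going from B3LYP-D3(BJ)/def2-SVP to ωB97M-V/def2-TZVP the reaction energy of the 3-chlorophenyl member shifts by -0.6 kcal/mol, the one of the trifluoromethyl member by -0.4 kcal/mol; the difference was -9.7 kcal/mol and becomes -9.5 kcal/mol: a change of 0.2 kcal/mol.

For 115 pairs from 80 reactions of the class, this change of level shifts a reaction energy by 0.3 kcal/mol and the difference within a pair by 0.3 kcal/mol, median sizes; in eight pairs out of ten the difference changes by at most 0.6 kcal/mol; a lower member can be named at B3LYP-D3(BJ)/def2-SVP in 79 pairs: at ωB97M-V/def2-TZVP the same member is lower in 74, the other in none, and the call is too close in 5; this pair was itself counted.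

Looking ahead to the next pair of this class, take the difference as it stands at B3LYP-D3(BJ)/def2-SVP and use that value at ωB97M-V/def2-TZVP: eight pairs out of ten stay within 0.6 kcal/mol; of the 79 ranked pairs the ranking survives in 74; single reaction energies are shifted no more than differences in this class: 0.3 kcal/mol against 0.3 kcal/mol in the median; the counts compare one setting with the other and give no verdict on either level.

In this pair the difference changes by 0.2 kcal/mol, within the rule's 0.6 kcal/mol; the trifluoromethyl member stays the lower member, at B3LYP-D3(BJ)/def2-SVP and at ωB97M-V/def2-TZVP.

How often such an estimate holds was counted on some computed cases of the class; for further cases it may hold less often.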